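`CO[C:1](=[CH2:2])[O:6][CH2:9][C:4](c1ccc(Cl)cc1)=[CH2:7]`

How do I read this step, starting from the structures and going all the way to the top of the energy profile?

C2-C7 has to form and O6-C9 has to break in `CO[C:1](=[CH2:2])[O:6][CH2:9][C:4](c1ccc(Cl)cc1)=[CH2:7]>>CO[C:1]([CH2:2][CH2:7][C:4](c1ccc(Cl)cc1)=[CH2:9])=[O:6]`. The step drawn here, read from left to right, is a Claisen-type [3,3]-sigmatropic rearrangement of an allyl vinyl or allyl aryl ether, sulfide or amine.

Let us read the left side atom by atom. C1 carries the methoxy group, is doubly bonded to C2 and is singly bonded to O6. O6 is joined to C9, and C9 is joined to C4. C4 bears the chlorophenyl ring and is doubly bonded to C7. Walk along the chain C2, C1, O6, C9, C4, C7 and you count six atoms, so the new bond joins the two ends of that chain.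

Now compare the right side. C1-O6 rises to a double bond, and C9-C4 rises to a double bond. C2-C1 drops to a single bond, and C4-C7 drops to a single bond. The methoxy group stays on C1, so C1 is now the carbon of a methyl ester. The chlorophenyl ring stays on C4, and C9 is now a methylene end of the double bond at C4. C2 and C7 are the two methylene carbons of the new link between C1 and C4.

With the structures read, we can follow the path from the reactant end toward the product end, and two conventions come in here. By bond order is meant the Wiberg bond order in the IAO basis, by charge the IAO charge. The setting, unless another is named: electronic energy, B3LYP-D3(BJ)/def2-SVP, the gas phase, with a barrier measured from the minimum at the reactant end of the path.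

Take the atoms C2, C7, O6 and C9: once 1% of the stretch of the path in which the bonds change lies behind, the electronic energy at B3LYP-D3(BJ)/def2-SVP in the gas phase has come to 10.4 kcal/mol above the minimum at the reactant end of the path; C2-C7 measures 2.87 Å (bond order 0.03), O6-C9 measures 1.48 Å (0.87).

Where does the transition state lie? The transition state comes at 38% of the stretch of the path in which the bonds change. At the transition state the reacting atoms form a ring of six atoms, a boat, lying roughly as in the boat form of cyclohexane.

How high is that saddle point? The calculation gives a barrier of 20.6 kcal/mol at B3LYP-D3(BJ)/def2-SVP in the gas phase, in electronic energy, above the minimum at the reactant end of the path. Beside it stands a barrier of 25.9 kcal/mol at ωB97M-V/def2-TZVP//B3LYP-D3(BJ)/def2-SVP in the gas phase, in electronic energy, above the minimum at the reactant end of the path.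

What share of the bond change has been made at the transition state? The two forming and breaking bonds have made 37% of their change in bond order at the transition state, on average: by that measure (under 40% early, over 60% late) it is early; where it lies on the way, in per cent of the stretch, is another measure. Along the path the bonds change in one stage.

Now C2-C7 and O6-C9 once more: once 48% of the stretch of the path in which the bonds change lies behind, the electronic energy at B3LYP-D3(BJ)/def2-SVP in the gas phase has come to 18.8 kcal/mol above the minimum at the reactant end of the path; C2-C7 measures 2.38 Å (bond order 0.41), O6-C9 measures 1.96 Å (0.34).

The point at 48% of that stretch is not the path's end: its energy stands 55.0 kcal/mol above the minimum at the product end of the path. The whole step carries a -36.2 kcal/mol reaction energy at B3LYP-D3(BJ)/def2-SVP in the gas phase, in electronic energy, between the minima at the two ends of the path.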